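`C[C@@H]1[C@@H](S(C)(=O)=O)[C@@:2]2(C)[N:4]=[N:3][C@@H:6]1[N:1]=[N:8]2`

Notes to self, for later. C2 carries a methyl group and has no hydrogen; its ring neighbour carries a methylsulfonyl group. C6 carries a hydrogen, and its ring neighbour carries a methyl group. Three bridges link C2 and C6: the two nitrogens N3 and N4, the two nitrogens N1 and N8, and the two ring carbons with their substituents.

In this step two bonds break, C2-N8 and N1-C6, and N1 and N8 leave as a molecule of nitrogen, `N#N`. C2-N4 rises to a double bond, C6-N3 rises to a double bond, N1-N8 rises to a triple bond, and N3-N4 drops to a single bond. What stays behind is a six-membered ring, `CC1=NN=C[C@H](C)[C@H]1S(C)(=O)=O`.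

The saddle point and the minima on both sides were optimised at B3LYP-D3(BJ)/def2-SVP in gas phase. Every other level here is a single point on those structures. So there are three open questions. How high is the saddle point at the level of its own optimisation? What do the other levels give? How far apart do the numbers stand from level to level?

Convention for these notes: energies are given in electronic energy at B3LYP-D3(BJ)/def2-SVP in the gas phase, unless something else is named, and a barrier is counted from the reactant at its lowest located minimum. The calculation finds a barrier of 8.2 kcal/mol in electronic energy above the reactant at its lowest located minimum at B3LYP-D3(BJ)/def2-SVP in the gas phase. Next, a single point with another basis set gives a barrier of 8.3 kcal/mol in electronic energy above the reactant at its lowest located minimum at B3LYP-D3(BJ)/6-31G(d)//B3LYP-D3(BJ)/def2-SVP in the gas phase. With another functional and another basis set, the same saddle point comes out at a barrier of 11.7 kcal/mol in electronic energy above the reactant at its lowest located minimum at ωB97X-D/def2-TZVP//B3LYP-D3(BJ)/def2-SVP in the gas phase.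

Now the whole step, from the reactant to the ring and nitrogen as separate molecules. The optimisation level has a reaction energy of -34.4 kcal/mol in electronic energy between the separate, relaxed molecules of the two sides at B3LYP-D3(BJ)/def2-SVP in the gas phase. The next single point brings a reaction energy of -33.0 kcal/mol in electronic energy between the separate, relaxed molecules of the two sides at B3LYP-D3(BJ)/6-31G(d)//B3LYP-D3(BJ)/def2-SVP in the gas phase. The last level in these notes yields a reaction energy of -38.5 kcal/mol in electronic energy between the separate, relaxed molecules of the two sides at ωB97X-D/def2-TZVP//B3LYP-D3(BJ)/def2-SVP in the gas phase.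

Back to the barrier, now set against the level of the optimisation, with the levels in the same order. For the basis set alone, in electronic energy in the gas phase, the change from B3LYP-D3(BJ)/def2-SVP to B3LYP-D3(BJ)/6-31G(d)//B3LYP-D3(BJ)/def2-SVP moves the barrier, counted from the reactant at its lowest located minimum, by 0.1 kcal/mol, which counts as about the same. For the remaining level, in electronic energy in the gas phase, the change from B3LYP-D3(BJ)/def2-SVP to ωB97X-D/def2-TZVP//B3LYP-D3(BJ)/def2-SVP raises the barrier, counted from the reactant at its lowest located minimum, by 3.5 kcal/mol.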